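`CC(C)O[C@@H:1]1[CH:2]=[CH:4][CH2:6][S:7]1(=O)=O`

Notes to self on this sulfone pair, structures first. Both reactants are five-membered rings holding one sulfonyl sulfur, S7: `CC(C)O[C@@H:1]1[CH:2]=[CH:4][CH2:6][S:7]1(=O)=O` carries an isopropoxy group and `COc1ccccc1[C@@H:1]1[CH:2]=[CH:4][CH2:6][S:7]1(=O)=O` carries a 2-methoxyphenyl group. The varied group sits directly on C1, an atom that loses a bond. C1-S7 breaks and C6-S7 breaks, and sulfur dioxide leaves. C2-C4 drops to a single bond, while C1-C2 and C4-C6 each rise to a double bond. The diene left behind has the varied group on its end carbon. C6 is a plain methylene end in both reactants.

The forecaster pictured the two carbons leaving sulfur taking on partial pi character. It reasoned that a group able to delocalize that character at C1 should help. The forecaster expected the aryl ring to conjugate with the emerging double bond and extend the forming diene. The methoxy substituent was thought to strengthen that conjugation. The forecaster judged that an isopropoxy group would be a weaker conjugative partner at that carbon. The forecaster concluded that the 2-methoxyphenyl member would have the lower barrier and guessed a figure for the gap.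

For the energies: unless something else is named, an energy here is an electronic energy at ωB97M-V/def2-TZVP on geometries from B3LYP-D3(BJ)/def2-SVP in the gas phase, and a barrier is counted from the reactant at its lowest located minimum. The blind forecast that the 2-methoxyphenyl member would have the lower barrier does not hold: the barrier in electronic energy above the reactant at its lowest located minimum at ωB97M-V/def2-TZVP//B3LYP-D3(BJ)/def2-SVP in the gas phase for the isopropoxy member, 24.6 kcal/mol, is lower than that for the 2-methoxyphenyl member, 29.4 kcal/mol. The size of the gap comes next: the blind forecast of 2.0 kcal/mol for the gap by which the 2-methoxyphenyl member would lie below the other, both barriers taken in electronic energy above the reactant at its lowest located minimum at ωB97M-V/def2-TZVP//B3LYP-D3(BJ)/def2-SVP in the gas phase, came out 6.8 kcal/mol too large. From the 2-methoxyphenyl member to the isopropoxy member, the barrier in electronic energy above the reactant at its lowest located minimum at ωB97M-V/def2-TZVP//B3LYP-D3(BJ)/def2-SVP in the gas phase of the isopropoxy member lies 4.8 kcal/mol below that of the 2-methoxyphenyl member. For comparison, the barrier in electronic energy above the reactant at its lowest located minimum at B3LYP-D3(BJ)/def2-SVP in the gas phase for the isopropoxy member, 11.8 kcal/mol, is lower than that for the 2-methoxyphenyl member, 16.0 kcal/mol.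

Now the transition states, with one convention noted: by bond order is meant the Wiberg bond order in the IAO basis, by charge the IAO charge, at B3LYP-D3(BJ)/def2-SVP. On position along the path, the transition state is central in both members. The group stands on C1, and the bond to look at now is the one from that carbon to sulfur. In the optimised structures, C1-S7 at the transition state of the 2-methoxyphenyl member, 2.44 Å, is shorter than that bond at the transition state of the isopropoxy member, 2.48 Å. At the other end of the sulfur, the two members are about the same in the C6-S7 distance and the charge on C6, all at the transition state. Inside the isopropoxy member, C1-S7 is further along than C6-S7 at the transition state of the isopropoxy member. Inside the other member the same two bonds compare this way: at the transition state of the 2-methoxyphenyl member, C1-S7 is further along than C6-S7.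

Next, the far end of the step, diene plus sulfur dioxide: the reaction energy in electronic energy between the separate, relaxed molecules of the two sides at ωB97M-V/def2-TZVP//B3LYP-D3(BJ)/def2-SVP in the gas phase for the 2-methoxyphenyl member, 15.6 kcal/mol, is higher than that for the isopropoxy member, 10.8 kcal/mol.

Back to the transition states for the charges on the reacting atoms. At the carbon bearing the group, the charge on C1 at the transition state of the isopropoxy member, 0.06 e, is more positive than that at the transition state of the 2-methoxyphenyl member, -0.15 e. Sulfur is the other atom to check: the charge on S7 at the transition state of the 2-methoxyphenyl member, 1.55 e, is more positive than that at the transition state of the isopropoxy member, 1.49 e.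

Does the charge on S7 go with the barrier in this pair?

In this pair the lower barrier in electronic energy above the reactant at its lowest located minimum at ωB97M-V/def2-TZVP//B3LYP-D3(BJ)/def2-SVP in the gas phase goes with the less positive charge on S7 at the transition state.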